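What can be read off the drawing before any number is asked for? The reactant `C[CH2:3][N:8]1[CH2:7][C@H:9]1CO` is a three-membered ring made of N8, C7 and C9. N8 carries an ethyl group through the methylene carbon C3. C9 carries a hydroxymethyl group, and C7 is an unsubstituted methylene. The product `C[CH2:3][C@H:9](CO)[N:8]=[CH2:7]` is an open chain in which C3 sits on C9 and C7 is the methylene end of an imine. Read against each other, the two drawings demand this: C3-N8 breaks, C3-C9 forms, C7-C9 breaks, and N8-C7 rises to a double bond. The ethyl group moves from nitrogen to the neighbouring carbon, and the ring opens.

What would one say from the structures alone? The forecaster reasoned that a plain primary alkyl carbon has nothing with which to bridge easily between N8 and C9. It reasoned that the hydroxymethyl group and the nitrogen lone pair would give some help, but that neither would offset the cost of the shift. The forecaster concluded that the opening of the ring would pay back only after the bridged arrangement, so the barrier should be a costly one. On sequence, the forecaster thought that C3-N8 would stretch ahead of C3-C9, since nitrogen was thought to be the better leaving partner. It expected C7-C9 to go afterwards, so that the path would run in two stages. The forecaster pictured a central transition state, with the migration expected to be partly done and the ring expected to be still largely intact.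

Before any of this can be checked, two conventions have to be known. For the energies, energies are given in electronic energy at B3LYP-D3(BJ)/def2-SVP in the gas phase, unless something else is named, and a barrier is counted from the minimum at the reactant end of the path. For the bonds, the bond orders are of Wiberg's kind, in the IAO basis.

The first thing to look at is the migrating carbon, caught between N8 and C9: at 26% of the stretch of the path in which the bonds change the electronic energy at B3LYP-D3(BJ)/def2-SVP in the gas phase is 94.9 kcal/mol above the minimum at the reactant end of the path, with C3-C9 at 1.99 Å (bond order 0.38), C7-C9 at 1.49 Å (0.94), C3-N8 at 1.95 Å (0.49). How high is the top of the path? At the saddle point, where the reacting atoms form a ring of four atoms, the calculation finds a barrier in electronic energy above the minimum at the reactant end of the path at B3LYP-D3(BJ)/def2-SVP in the gas phase that comes to 96.1 kcal/mol. A second level on the same geometry yields a barrier in electronic energy above the minimum at the reactant end of the path at ωB97M-V/def2-TZVP//B3LYP-D3(BJ)/def2-SVP in the gas phase that comes to 93.6 kcal/mol. As to the height, the blind forecast of 62.0 kcal/mol for the barrier in electronic energy above the minimum at the reactant end of the path at B3LYP-D3(BJ)/def2-SVP in the gas phase lies 34.1 kcal/mol under the calculated value.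

Where on the path does this top lie? The transition state comes at 31% of the stretch of the path in which the bonds change. On its position, the blind forecast that the transition state would be central holds: judged by how far the bond changes have come, the transition state is central.

What remains to be asked about is the ring bond between C7 and C9. Beyond the top, at 74% of the stretch of the path in which the bonds change the electronic energy at B3LYP-D3(BJ)/def2-SVP in the gas phase is 69.7 kcal/mol above the minimum at the reactant end of the path, with C3-C9 at 1.55 Å (bond order 0.95), C7-C9 at 1.80 Å (0.47), C3-N8 at 2.31 Å (0.04). Regarding the ring bond and the new bond, along the path C3-C9 changes before C7-C9. The same is asked of the bond to nitrogen: along the path C3-N8 changes before C7-C9.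

And the two bonds at the migrating carbon itself? The blind forecast that C3-N8 would change before C3-C9 along the path has the numbers leaning in its favour: the bond orders just before the top put C3-N8 ahead, though the lead is not wide enough on every measure for a firm call. That leaves the shape of the whole path: the forecast that the path would run in two stages does not hold: the path has a single stage.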